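`C1=C(c2cc3cccc([CH:1]=[O:2])c3o2)C2CCN1CC2.[MnH:3]<-1<-2(<-[C-]#[O+])(<-[P:4](CC[NH:8]2CC[P:6]1(C(C)C)C(C)C)(C(C)C)C(C)C)<-[C-]#[O+]`

Our organic partner is an aldehyde, its C1 bound to O2 and to a fused aromatic ring system that ends in a caged amine, and we put it on the board beside the manganese hydride: `C1=C(c2cc3cccc([CH:1]=[O:2])c3o2)C2CCN1CC2.[MnH:3]<-1<-2(<-[C-]#[O+])(<-[P:4](CC[NH:8]2CC[P:6]1(C(C)C)C(C)C)(C(C)C)C(C)C)<-[C-]#[O+]>>[Mn+:3]<-1<-2(<-[C-]#[O+])(<-[P:4](CC[NH:8]2CC[P:6]1(C(C)C)C(C)C)(C(C)C)C(C)C)<-[C-]#[O+].C1=C(c2cc3cccc([CH2:1][O-:2])c3o2)C2CCN1CC2`. An arrow in the drawing is a bond whose two electrons come from the ligand. The two drawn molecules make up a single complex at the start. As drawn, the step is a hydride transfer from manganese to a carbonyl carbon, which gives an ion pair. As the drawing has it, C1-H3 forms while Mn3-H3 breaks. Behind the energies and coordinates stands OrbMol v2, a neural network potential. In the starting complex Mn3 bears two carbon monoxide ligands and an amine pincer with two diisopropylphosphino arms. We mark H3 on Mn3 and H8 on N8. The complex was treated as a singlet at all three points.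

The forecaster was given the drawing, the kind of step, the method and a note on the starting form, but no number. The forecaster judged H3 to sit on an electron-rich metal, fed by the phosphine arms and the amine and only partly drained by the carbon monoxide ligands, and it reasoned that a carbon monoxide opposite H3 would weaken the metal-hydride bond and make H3 fairly nucleophilic. It judged C1 no especially activated carbonyl carbon, given the electron-rich ring beside it, and it expected the remote amine to add only a mild inductive pull. It took H8 as the decisive feature, reasoning that this proton could reach O2 and steady the alkoxide as charge built. It reasoned that parting a cationic metal fragment from an alkoxide was costly in the gas phase, with only that hydrogen bond and the attraction within the pair to offset it, and it therefore expected an uphill step with a somewhat late saddle point. It still judged that the vacant site on manganese and the strong hydrogen bond would keep the barrier moderate. It expected Mn3-H3 to be clearly stretched at the saddle point and C1-H3 to be still far from a finished bond.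

Now the calculation speaks, and we take the bonds in motion first. C1-H3 is 1.66 Å at the top, and at the top Mn3-H3 stands at 1.71 Å. The guess of 1.62 Å for C1-H3 at the saddle proved 0.04 Å too short. The guess of 1.78 Å for Mn3-H3 in the transition state turned out 0.07 Å too long. At the top O2···H8 reads 1.83 Å. N8-H8 comes to 1.03 Å at the top, and O2-C1 is 1.24 Å at the top. At the top Mn3-N8 reads 2.14 Å, and Mn3-P4 comes to 2.28 Å at the top. At the top Mn3-P6 reads 2.29 Å.

Then we write up the energies. OrbMol v2 was fitted to ωB97M-V/def2-TZVPD, and a small network taught at that level on like steps corrected the electronic energies. The electronic energies contain no zero-point energy, and a hydrogen moves in this step. Barriers are counted from the starting form, as gas-phase electronic energy. The board now carries a climb of 4.1 kcal/mol to the saddle point. Just one starting conformer and arrangement of the partners was followed. For the barrier the guess came to 13.0 kcal/mol, 8.9 kcal/mol too high. End minus start is -0.4 kcal/mol, too little to call one the lower. At the end H8 is still on N8 and holds O2, and the two ions lie together as a pair. The drawing leaves it out, but at the end H3 is still held by Mn3 as well. Bond lengths at the start and the end are left out, as too few were checked.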